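Notes to self, beginning with the drawn structures: `C(C)C[CH2:4]OC(/C(C#N)=C1/N(C(CS1)=O)c1c(cccc1)F)=O.c1cccc2C([N:7]([O:9])C(c21)=O)=O>>C(=O)(O[CH:4]CCC)/C(=C1\SCC(=O)N1c1c(F)cccc1)C#N.C1(=O)[N:7](C(=O)c2c1cccc2)[OH:9]`. On the left stand the substrate and the phthalimide oxyl. In the substrate a butyl chain sits on the ester oxygen, and C4 is the methylene bonded to that oxygen, with H4 on it. The ester group is attached to a carbon that also bears a cyano group. That carbon is double-bonded to a five-membered ring holding sulfur, a ring carbonyl and a nitrogen with a fluorophenyl group. In the phthalimide oxyl, O9 is the oxygen radical, bonded to N7. On the right, C4 is a carbon radical and the former H4 is bonded to O9. So C4-H4 breaks and H4-O9 forms.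

The reaction is a hydrogen atom transfer to the phthalimide N-oxyl radical.

The forecaster was shown the structures, the changing bonds, the method and the questions, but no number. The forecaster reasoned that the oxygen-hydrogen bond in the hydroxy imide would be only moderately strong because the nitroxyl-type radical should be stabilised. The carbon-hydrogen bond at C4 was thought to be somewhat stronger. The ester oxygen might give the developing radical some stabilisation, but the forecaster thought its lone pair would be much less donating than that of an ether. The forecaster expected the electron-poor alkene and its cyano group to withdraw further. It concluded that the step should be endothermic. Polar effects should also work against the reaction. The forecaster reasoned that the transition state would benefit from partial positive charge at C4, and that the acyloxy group would support that charge poorly. This mismatch should put the barrier above that for an ether or a benzylic position. The forecaster expected a somewhat late transition state because it judged the step to be uphill. The hydrogen should sit closer to O9 than to C4.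

Now the calculation. Gas-phase electronic energy is meant, measured from the complex of the two partners. Behind both geometries and energies stands a neural network potential named OrbMol v2. The potential imitates ωB97M-V with def2-TZVPD. A small network taught on similar steps at the potential's target DFT level corrected each electronic energy.

How high is the step? The calculation arrives at a barrier that comes to 25.7 kcal/mol. The blind guess of 19.0 kcal/mol for the barrier came out 6.7 kcal/mol too low. Across the step there is an energy of reaction of 15.1 kcal/mol between the path's two minima, where the products stay together as one complex. One conformer and arrangement of the partners was followed, and a lower one is not ruled out.

On to the geometry. For N7-O9 the optimised structures have N7-O9 measuring 1.25 Å at the reactant end of the path, N7-O9 at 1.33 Å in the transition state and N7-O9 at 1.36 Å at the path's end.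

Next, the bond that breaks. Here the structures show a C4-H4 separation of 1.09 Å at the start of the path and C4-H4 at 1.32 Å at the transition state. The guess of 1.32 Å for C4-H4 came out right to the printed digit.

Now the bond that forms. The computed structures have an H4-O9 length of 0.98 Å at the product end and H4-O9 at 1.22 Å in the transition structure. The forecast of 1.19 Å for H4-O9 proved 0.03 Å too short. Electronic energies hold no zero-point energy, and a hydrogen moves in this step.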